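`CCC(C)(C)[C:7]#[CH:2].Cl[B:4](Cl)[Cl:8]`

The bonds at issue are C2-B4, C7-Cl8 and B4-Cl8, in the step `CCC(C)(C)[C:7]#[CH:2].Cl[B:4](Cl)[Cl:8]>>CCC(C)(C)/[C:7](=[CH:2]/[B:4](Cl)Cl)[Cl:8]`. The step drawn here, read from left to right, is a haloboration of an alkyne, boron and the halogen adding to one side over four centres. On the left stand two molecules. One is a terminal alkyne: C2 carries a single hydrogen and is triply bonded to C7, and C7 carries a carbon bearing two methyl groups and an ethyl group. The other is boron trichloride, with B4 bonded to three chlorine atoms, Cl8 among them. On the right stands one molecule, a trisubstituted alkene that carries boron. The new bond C2-B4 joins the terminal carbon of the alkyne to boron. Cl8 passes from B4 to C7: the B4-Cl8 bond is lost and the C7-Cl8 bond forms. The C2-C7 link, drawn triple on the left, is drawn double on the right. In the product, C2 carries its hydrogen and B4, which bears two chlorine atoms, while C7 carries Cl8 and the branched alkyl group. The double bond as drawn places B4 and Cl8 on the same side, with the hydrogen on C2 and the alkyl group on C7 on the other. One set of geometries, optimised at B3LYP-D3(BJ)/def2-SVP, serves both levels; reaction energies are differences between the separate, relaxed molecules of the two sides; all energies are electronic energies in the gas phase. This step's reaction energy reads -23.4 kcal/mol at B3LYP-D3(BJ)/def2-SVP and -19.7 kcal/mol at B3LYP-D3(BJ)/def2-TZVP: the reaction energy shifts by +3.7 kcal/mol. For this class (62 counted steps), the shift has its median at +3.1 kcal/mol; +2.4 kcal/mol to +4.0 kcal/mol holds eight of ten; this step, one of those counted, lies inside that span. On a further step of the class, the estimate of the reaction energy at B3LYP-D3(BJ)/def2-TZVP is the value at B3LYP-D3(BJ)/def2-SVP plus 3.1 kcal/mol, allowing 0.9 kcal/mol, that span's farthest reach from its median; such a margin covers the move from one level to the other and says nothing of the error left at the second. For this step the rule yields -23.4 kcal/mol plus 3.1 kcal/mol, that is -20.3 kcal/mol, where B3LYP-D3(BJ)/def2-TZVP gives -19.7 kcal/mol, a gap of 0.6 kcal/mol, inside the margin.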